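Start with what is drawn: `CS(=O)(=O)[N:5]=[N+:3]=[N-:9].O=[N+]([O-])[CH:7]=[CH2:4]>>CS(=O)(=O)[N:5]1[N:3]=[N:9][CH2:4][C@H:7]1[N+](=O)[O-]`. On the left, N5 carries the sulfonyl group, which has a methyl group on its sulfur, and N5 is the end of a chain of three nitrogens, N5, N3 and N9. N3 sits in the middle of that chain, and N9 is the open end with nothing else on it. In the other molecule, C7 carries the nitro group and one hydrogen, while C4 is a bare methylene end. As drawn, from left to right, this step is a 1,3-dipolar cycloaddition of an azide to an alkene. Partner A is `CS(=O)(=O)[N:5]=[N+:3]=[N-:9]`, which bears N3, N5 and N9, and partner B is `[CH2:4]=[CH:7][N+](=O)[O-]`, which bears C4 and C7.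

What has to happen? Two bonds form, N5-C7 and N9-C4. N5 with its sulfonyl group meets C7 with its nitro group, and N9 meets C4. N5-N3 drops to a single bond, and C7-C4 drops to a single bond. The product is a five-membered ring of three nitrogens and two carbons, and the sulfonyl and nitro groups come through unchanged, on neighbouring ring atoms.

That leaves plenty open. How long are the two new contacts at the saddle point? Which of them has come further? Which partner hands electrons to the other? What does it cost to bend each partner into shape?

The optimised transition state, with a single imaginary frequency of 432i cm-1, has 2.10 Å for N5-C7 and 2.03 Å for N9-C4 at the transition state. The ring in the product carries an N5-C7 distance of 1.42 Å at the product end of the path and an N9-C4 distance of 1.48 Å.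

How far has each bond changed by the saddle point? Here the charges are IAO charges and the bond orders are of Wiberg's kind, in the IAO basis, at B3LYP-D3(BJ)/def2-SVP. N5-C7 has made 34% of its change in bond order at the transition state, and N9-C4 has made 44% of its change in bond order. The two forming bonds have made 39% of their change in bond order on average, and this is an early transition state. Among the bonds already present, the transition state has N5-N3 with a bond order of 1.40 at the transition state, C7-C4 with a bond order of 1.47 and N3-N9 with a bond order of 2.10.

Now the electrons. The calculation finds a net charge of -0.01 e on partner A at the transition state and a net charge of 0.01 e on partner B at the transition state. On the orbital side, the gap from the HOMO of partner B to the LUMO of partner A at B3LYP-D3(BJ)/def2-SVP, 6.1 eV, is larger than the gap from the HOMO of partner A to the LUMO of partner B at B3LYP-D3(BJ)/def2-SVP, 5.5 eV.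

Next come the energies, and unless the sentence names something else, read every energy as electronic energy at ωB97M-V/def2-TZVP on geometries from B3LYP-D3(BJ)/def2-SVP in the gas phase and every barrier as measured from the complex of the two partners. How high is the pass? The calculation gives a 25.5 kcal/mol barrier at ωB97M-V/def2-TZVP//B3LYP-D3(BJ)/def2-SVP in the gas phase, in electronic energy, above the complex of the two partners. And the price of bending the two molecules into shape? The 27.0 kcal/mol of electronic energy to distort partner A, the 7.9 kcal/mol of electronic energy to distort partner B and the electronic interaction energy of -23.8 kcal/mol between them add up to the barrier of 11.1 kcal/mol in electronic energy above the separated molecules at B3LYP-D3(BJ)/def2-SVP in the gas phase. Along the way from the complex to the ring, the path has a single stage. Where does the step end? The path closes with a -24.8 kcal/mol reaction energy at ωB97M-V/def2-TZVP//B3LYP-D3(BJ)/def2-SVP in the gas phase, in electronic energy, between the minima at the two ends of the path.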